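The bonds to be made in `O=S(=O)(c1ccccc1)[N:4]=[N+:9]=[N-:1].C[C:7]#[C:2]Br>>C[c:7]1[n:1][n:9][n:4](S(=O)(=O)c2ccccc2)[c:2]1Br` are N4-C2 and N1-C7, and the drawing marks none as broken. The left side holds two molecules. In `[N-:1]=[N+:9]=[N:4]S(=O)(=O)c1ccccc1`, benzenesulfonyl azide, a chain of three nitrogen atoms runs N4, N9, N1: N4 is bonded to the sulfur atom of the benzenesulfonyl group, N9 is the central atom with a formal positive charge, and N1 is the open end with a formal negative charge. In `C[C:7]#[C:2]Br`, a bromoalkyne, C2 and C7 are joined by a triple bond; C2 carries a bromine atom and C7 carries a methyl group. The step drawn here, read from left to right, is a 1,3-dipolar cycloaddition of an azide to an alkyne.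

Each molecule brings two reacting atoms to the new ring. N4, the azide end that bears the sulfonyl group, bonds to C2, the alkyne carbon that bears bromine. N1, the azide end with no substituent, bonds to C7, the alkyne carbon that bears the methyl group. N9 forms no new bond and stays between N4 and N1. Closing these two links gives `C[c:7]1[n:1][n:9][n:4](S(=O)(=O)c2ccccc2)[c:2]1Br`, a triazole, whose ring of five atoms runs C7, N1, N9, N4, C2 and back to C7. The substituents stay where they were: the sulfonyl group, with its two oxygen atoms and its phenyl ring, on N4, the bromine atom on C2 and the methyl group on C7. In the product, then, the ring carbon with bromine stands next to the ring nitrogen with the sulfonyl group, and the ring carbon with the methyl group stands next to N1. No atom is lost: every atom of the two reactants stands in the product, and the formal charges of the azide are absent from its drawing. In the azide, N4-N9 and N9-N1 are drawn as double bonds, and in the alkyne, C2-C7 is drawn as a triple bond; in the product each of these is a bond of the ring, and the computed order of each goes down along the path. At the saddle point, N4, N9, N1, C7 and C2 form a ring of five atoms.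

A bond's progress is the share made of its change in Wiberg bond order from end to end of the path; the energies, electronic, in the gas phase, at B3LYP-D3(BJ)/def2-SVP, count from the complex of the two partners. 24.4 kcal/mol up to the saddle point, -57.4 kcal/mol from end to end of the path. The saddle point in numbers: N4-C2 2.25 Å (bond order 0.25) and N1-C7 2.15 Å (bond order 0.30). The 204 steps of its class, computed alike, have a median of 22% for how far the two forming bonds have come at the saddle point, and eight of ten lie between 21% and 24%; here it is 22% on the mean: this step lies at that median. Of these steps the half with a reaction energy of -66.6 kcal/mol or under has its saddle points at a median of 21%, the other half at 22%: within a point of each other: in this class the two halves do not part; this step is of the less downhill half. Beside two other classes computed alike, from the most downhill on, each with its median reaction energy and the median of how far the bonds have come at its saddle points: this step's class, 204 steps: -66.6 kcal/mol, 22%; a 1,3-dipolar cycloaddition of a diazo compound to a carbonyl group, 71 steps: -10.6 kcal/mol, 42%; a four-centre elimination of a hydrogen halide, 60 steps: +14.1 kcal/mol, 50%. In this step's class the bonds have come within 2 points of the class's median in eight of ten or more of the steps: so much to allow for on a next step of the class.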